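`COC(=O)[C@]1(CO)C[C@H:2]2[N:9]=[N:4][C@:1]1(C)[N:8]=[N:3]2`

Look first at what sits on the reacting atoms. C1 carries a methyl group, and the ring carbon next to it carries a methyl ester and a hydroxymethyl group. C2 carries one hydrogen and stands next to a ring methylene group. Two azo bridges join C1 to C2, one made of N3 and N8, the other of N4 and N9.

The step as drawn is `COC(=O)[C@]1(CO)C[C@H:2]2[N:9]=[N:4][C@:1]1(C)[N:8]=[N:3]2>>COC(=O)[C@]1(CO)C[CH:2]=[N:9][N:4]=[C:1]1C.[N:3]#[N:8]`. As drawn, from left to right, this step is a retro-Diels-Alder loss of dinitrogen from the bicyclic adduct of an azine and an alkene.

Reading the two sides, C1-N8 and N3-C2 break, and N3 and N8 leave as dinitrogen. N8-N3 rises to a triple bond, C1-N4 and C2-N9 rise to double bonds, and N9-N4 drops to a single bond. The other product keeps a six-membered ring.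

From these structures the forecaster expected several features to ease the barrier. It reasoned that the transition state would already benefit from the partial triple bond of the departing dinitrogen. It thought the two azo bridges would repel each other through their nitrogen lone pairs and destabilize the reactant. The forecaster judged that the groups on the ring would be spectators that made release of the bridge marginally easier. The reaction energy should be strongly negative, on the forecaster's reckoning. It reasoned that two weak carbon-nitrogen single bonds and one nitrogen-nitrogen double bond would be traded for a triple bond and two conjugated carbon-nitrogen double bonds. It thought the relief of lone-pair repulsion would add to that gain.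

Energies now enter, and barriers are counted from the reactant at its lowest located minimum; unless something else is named they are given in electronic energy, in the gas phase, at ωB97M-V/def2-TZVP//B3LYP-D3(BJ)/def2-SVP. The calculation finds a 12.1 kcal/mol barrier in electronic energy above the reactant at its lowest located minimum at ωB97M-V/def2-TZVP//B3LYP-D3(BJ)/def2-SVP in the gas phase. The blind forecast of 22.0 kcal/mol for the barrier in electronic energy above the reactant at its lowest located minimum at ωB97M-V/def2-TZVP//B3LYP-D3(BJ)/def2-SVP in the gas phase lies 9.9 kcal/mol over the calculated value.

That same saddle point can be quoted in other ways, and a chemist should know which one is on the page. Next comes a 10.3 kcal/mol barrier in electronic energy with zero-point energy above the reactant at its lowest located minimum at ωB97M-V/def2-TZVP//B3LYP-D3(BJ)/def2-SVP in the gas phase.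

The enthalpy of activation is the heat content of the saddle point minus that of the reactant. For this step the figure is a 10.5 kcal/mol barrier in enthalpy above the reactant at its lowest located minimum at ωB97M-V/def2-TZVP//B3LYP-D3(BJ)/def2-SVP in the gas phase. Going from electronic energy to enthalpy at B3LYP-D3(BJ)/def2-SVP in the gas phase lowers the barrier, counted from the reactant at its lowest located minimum, by 1.6 kcal/mol.

Free energy opens with a 10.0 kcal/mol barrier in free energy (harmonic, 1 atm) above the reactant at its lowest located minimum at ωB97M-V/def2-TZVP//B3LYP-D3(BJ)/def2-SVP in the gas phase. Going from electronic energy to free energy (harmonic, 1 atm) at B3LYP-D3(BJ)/def2-SVP in the gas phase lowers the barrier, counted from the reactant at its lowest located minimum, by 2.1 kcal/mol. The treatment of the low modes comes next, with a 10.0 kcal/mol barrier in free energy (low modes after Grimme, 1 atm) above the reactant at its lowest located minimum at ωB97M-V/def2-TZVP//B3LYP-D3(BJ)/def2-SVP in the gas phase. The standard state closes the list, with a 10.0 kcal/mol barrier in free energy (harmonic, 1 M) above the reactant at its lowest located minimum at ωB97M-V/def2-TZVP//B3LYP-D3(BJ)/def2-SVP in the gas phase and a 10.0 kcal/mol barrier in free energy (low modes after Grimme, 1 M) above the reactant at its lowest located minimum at ωB97M-V/def2-TZVP//B3LYP-D3(BJ)/def2-SVP in the gas phase.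

Now to where the step leads. The path ends at a -40.1 kcal/mol reaction energy in electronic energy between the minima at the two ends of the path at ωB97M-V/def2-TZVP//B3LYP-D3(BJ)/def2-SVP in the gas phase. The same two minima also carry a -37.5 kcal/mol reaction energy in electronic energy between the minima at the two ends of the path at B3LYP-D3(BJ)/def2-SVP in the gas phase. The products stand at a -37.9 kcal/mol reaction energy in electronic energy between the separate, relaxed molecules of the two sides at ωB97M-V/def2-TZVP//B3LYP-D3(BJ)/def2-SVP in the gas phase. On the reaction energy, the blind forecast of -48.0 kcal/mol for the reaction energy in electronic energy between the separate, relaxed molecules of the two sides at ωB97M-V/def2-TZVP//B3LYP-D3(BJ)/def2-SVP in the gas phase lies 10.1 kcal/mol under the calculated value.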